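What do the drawn structures alone say? In `CC(C)[C:5](=[O:2])[CH2:6][Si:1](C)(C)C` the carbonyl carbon C5 bears an isopropyl group, the oxygen O2 and the methylene carbon C6, and C6 carries the silicon Si1 with its three methyl groups. In `CC(C)[C:5]([O:2][Si:1](C)(C)C)=[CH2:6]` the same silicon sits on O2. Si1-O2 forms, Si1-C6 breaks, C6-C5 rises to a double bond, and C5-O2 drops to a single bond.

What would one expect before any number is known? The forecaster reasoned that the new bond from silicon to oxygen should be stronger than the bond from silicon to carbon that is given up. It thought that this gain would outweigh the exchange of the carbonyl double bond for an alkene double bond, so the product side was expected to lie below the reactant. For the barrier, the forecaster pictured a four-membered arrangement of Si1, C6, C5 and O2 that should be costly to reach. It argued that silicon would tolerate a fifth neighbour and that the distance to travel should be short. The forecaster judged that the shift would still be demanding, since nothing assists it.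

Which convention has to be fixed before an energy means anything? Here it is: unless something else is named, an energy here is an electronic energy at ωB97M-V/def2-TZVP on geometries from B3LYP-D3(BJ)/def2-SVP in the gas phase, and a barrier is counted from the reactant at its lowest located minimum. With that settled, the saddle point stands at a barrier of 31.3 kcal/mol in electronic energy above the reactant at its lowest located minimum at ωB97M-V/def2-TZVP//B3LYP-D3(BJ)/def2-SVP in the gas phase. On the height of the climb, the blind forecast of 32.0 kcal/mol for the barrier in electronic energy above the reactant at its lowest located minimum at ωB97M-V/def2-TZVP//B3LYP-D3(BJ)/def2-SVP in the gas phase came out 0.7 kcal/mol too high, which counts as a hit. The blind forecast of -13.0 kcal/mol for the reaction energy in electronic energy between the separate, relaxed molecules of the two sides at ωB97M-V/def2-TZVP//B3LYP-D3(BJ)/def2-SVP in the gas phase came out 3.5 kcal/mol too low.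

What does the same saddle point give in other kinds of energy? With the vibrations' lowest level counted in, the calculation has a barrier of 30.3 kcal/mol in electronic energy with zero-point energy above the reactant at its lowest located minimum at ωB97M-V/def2-TZVP//B3LYP-D3(BJ)/def2-SVP in the gas phase. Next comes a barrier of 29.9 kcal/mol in enthalpy above the reactant at its lowest located minimum at ωB97M-V/def2-TZVP//B3LYP-D3(BJ)/def2-SVP in the gas phase. The free energy of activation is the difference in free energy between the saddle point and the reactant, the quantity that enters a rate expression. Its harmonic form is a barrier of 31.0 kcal/mol in free energy (harmonic, 1 atm) above the reactant at its lowest located minimum at ωB97M-V/def2-TZVP//B3LYP-D3(BJ)/def2-SVP in the gas phase. How are the softest vibrations treated? Handled the other way, they yield a barrier of 30.9 kcal/mol in free energy (low modes after Grimme, 1 atm) above the reactant at its lowest located minimum at ωB97M-V/def2-TZVP//B3LYP-D3(BJ)/def2-SVP in the gas phase. Does the standard state matter for one molecule turning into one molecule? The computed answer is a barrier of 30.9 kcal/mol in free energy (low modes after Grimme, 1 M) above the reactant at its lowest located minimum at ωB97M-V/def2-TZVP//B3LYP-D3(BJ)/def2-SVP in the gas phase.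

What remains to be known is the dependence on the level: keeping the structures of the saddle point and of the minima on both sides as B3LYP-D3(BJ)/def2-SVP gave them, the barrier in electronic energy above the reactant at its lowest located minimum in the gas phase is 34.9 kcal/mol at B3LYP-D3(BJ)/def2-SVP, 34.4 kcal/mol at B3LYP/6-31G(d), 33.8 kcal/mol at PBE0-D3(BJ)/def2-SVP and 31.3 kcal/mol at ωB97M-V/def2-TZVP. Against the geometry's own level, in electronic energy in the gas phase, the change from B3LYP-D3(BJ)/def2-SVP to B3LYP/6-31G(d)//B3LYP-D3(BJ)/def2-SVP moves the barrier, counted from the reactant at its lowest located minimum, by 0.5 kcal/mol, which counts as about the same. For the other functional, in electronic energy in the gas phase, the change from B3LYP-D3(BJ)/def2-SVP to PBE0-D3(BJ)/def2-SVP//B3LYP-D3(BJ)/def2-SVP lowers the barrier, counted from the reactant at its lowest located minimum, by 1.1 kcal/mol.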